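Notes to self on the bromonitrile oxide case. On seeing the structures, the forecaster thought of a cycloaddition in which the three-atom unit of one molecule would add across the double bond of the other. The reaction as drawn is `Br[C:9]#[N+:5][O-:7].O=C[C:6](Cl)=[CH2:1]>>O=C[C@:6]1(Cl)[C:9](Br)=[N:5][O:7][CH2:1]1`. Reading it off: C9-C6 forms and O7-C1 forms, so a five-membered ring closes, made of C9, N5, O7, C1 and C6. C6 carries both the chlorine and the formyl group, C1 is the methylene end, and C9 carries the bromine. For naming, partner A is `[O-:7][N+:5]#[C:9]Br`, which bears N5, O7 and C9, and partner B is `[CH2:1]=[C:6](Cl)C=O`, which bears C1 and C6.

The forecaster reasoned that the formyl group and the chlorine would pull electron density out of the alkene. It reasoned that the filled orbital of the three-atom unit should therefore pair with the empty orbital of the enal. The forecaster pictured that empty orbital as concentrated on the methylene end and the filled one on the oxygen end. On the lengths, the forecaster expected both new bonds to be long at the saddle point, with the oxygen-carbon contact the shorter of the two. The forecaster judged additions of this kind to be generally easy, and it expected the formyl group to bring the barrier down. It also thought that the doubly substituted carbon would push the barrier back up somewhat. The saddle point was expected to come early on the path.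

Now the computed geometry, where the reacting atoms form a ring of five atoms and the formyl group is s-cis to the reacting C1-C6 double bond. The optimised saddle point has a C9-C6 distance of 2.29 Å at the transition state. On that carbon-carbon contact, the forecast of 2.32 Å for C9-C6 is 0.03 Å longer than the calculated value and counts as a hit. The other new contact shows an O7-C1 distance of 2.16 Å. The forecast of 2.18 Å for O7-C1 is 0.02 Å longer than the calculated value and counts as a hit. For reference, the ring once closed has a C9-C6 distance of 1.51 Å at the product end of the path and an O7-C1 distance of 1.44 Å.

Next question: how far have the bonds come at that point? A convention to keep in mind: the bond orders are of Wiberg's kind, in the IAO basis and the charges are IAO charges, at B3LYP-D3(BJ)/def2-SVP. In bond-order terms, the bond order of C9-C6 at the transition state, 0.24, and that of O7-C1, 0.29, are about the same. Averaged, the two forming bonds have made 27% of their change in bond order on average at the transition state. As to where the saddle point sits, the blind forecast that the transition state would be early holds: the saddle point is early. The path itself is simple: along the path the bonds change in one stage, and along the path O7-C1 and C9-C6 change together.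

Then the energies, with the convention stated once: unless something else is named, an energy here is an electronic energy at ωB97M-V/def2-TZVP on geometries from B3LYP-D3(BJ)/def2-SVP in the gas phase, and a barrier is counted from the separated molecules. Splitting the climb into its parts, the electronic distortion energy of partner A at B3LYP-D3(BJ)/def2-SVP in the gas phase, 16.6 kcal/mol, is larger than that of partner B, 4.8 kcal/mol. Against that cost stands an electronic interaction energy of -14.9 kcal/mol between the two distorted partners at the transition state at B3LYP-D3(BJ)/def2-SVP in the gas phase. The whole ring closure comes with a reaction energy in electronic energy between the separate, relaxed molecules of the two sides at ωB97M-V/def2-TZVP//B3LYP-D3(BJ)/def2-SVP in the gas phase that comes to -51.8 kcal/mol. The functional matters for the height, worth remembering when I quote a value: the barrier in electronic energy above the separated molecules in the gas phase, always with the saddle point and the minima on both sides as optimised at B3LYP-D3(BJ)/def2-SVP, comes to 6.4 kcal/mol at B3LYP-D3(BJ)/def2-SVP, 8.3 kcal/mol at B3LYP-D3(BJ)/def2-TZVP, 7.0 kcal/mol at PBE0-D3(BJ)/def2-SVP, 11.7 kcal/mol at ωB97X-D/def2-SVP and 10.9 kcal/mol at ωB97M-V/def2-TZVP. About that height, the blind forecast of 14.0 kcal/mol for the barrier in electronic energy above the separated molecules at ωB97M-V/def2-TZVP//B3LYP-D3(BJ)/def2-SVP in the gas phase lies 3.1 kcal/mol over the calculated value.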